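`CN1[CH2:4][CH:6]=[C:7](Br)[CH2:1]1`

At first sight the forecaster thought that H4 and H1 would depart together across the ring. I want to see that for myself, so I start with the drawing.

The reactant `CN1[CH2:4][CH:6]=[C:7](Br)[CH2:1]1` is a five-membered ring with a methyl group on nitrogen and a bromine on one ring carbon. I walk around it. From nitrogen I go to C4, then C6, then C7, then C1, and back to nitrogen. C4 carries H4. C1 carries H1. Both carbons stand next to nitrogen. C6 and C7 share the double bond, and the bromine stands on C7. The products are `Cn1ccc(Br)c1` and `[H][H]`.

As drawn, from left to right, this step is a loss of dihydrogen from a five-membered ring (a 1,4-elimination across the ring).

I list the changes before anything else. Two bonds break, H4-C4 and C1-H1. One bond forms, H4-H1. In the ring, C4-C6 rises to a double bond, C7-C1 rises to a double bond, and C6-C7 drops to a single bond. That is the whole bookkeeping, and I fix it here.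

Now the forecaster's line of thought. The forecaster reasoned that this elimination would be costly. It reasoned that two carbon-hydrogen bonds would have to stretch a long way before the small hydrogens could meet. The ring geometry should hold those hydrogens apart. The forecaster expected the heteroatom and the gain in the ring to keep the barrier somewhat below that of a hydrocarbon analogue. The forecaster thought that the bromine on C7 would pull some electron density from C1. That should make C1-H1 a little easier to stretch. The forecaster expected C1-H1 to end slightly longer than H4-C4 at the transition state. It reasoned that a strong driving force and a demanding geometry would place the transition state near the middle.

I leave the forecast there and go to the calculation, one question at a time. The height of the climb comes before the geometry.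

Energies are given in electronic energy at ωB97M-V/def2-TZVP//B3LYP-D3(BJ)/def2-SVP in the gas phase, unless something else is named, and a barrier is counted from the reactant at its lowest located minimum.

The calculation gives a barrier in electronic energy above the reactant at its lowest located minimum at ωB97M-V/def2-TZVP//B3LYP-D3(BJ)/def2-SVP in the gas phase that comes to 49.0 kcal/mol. On the height of the climb, the blind forecast of 46.0 kcal/mol for the barrier in electronic energy above the reactant at its lowest located minimum at ωB97M-V/def2-TZVP//B3LYP-D3(BJ)/def2-SVP in the gas phase came out 3.0 kcal/mol too low. For the step as a whole I note a reaction energy of 7.2 kcal/mol in electronic energy between the separate, relaxed molecules of the two sides at ωB97M-V/def2-TZVP//B3LYP-D3(BJ)/def2-SVP in the gas phase. That is uphill, so the forecaster's guess of a strong driving force does not hold in electronic energy at this level. I write both down and move on.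

Next comes the geometry of the two breaking bonds. The optimised reactant has H4-C4 at 1.12 Å at the reactant end of the path and C1-H1 at 1.12 Å. I take the bond on C4 on its own. The saddle point has H4-C4 at 1.51 Å at the transition state. For this bond, the forecast of 1.45 Å for H4-C4 came out 0.06 Å too short, which counts as a hit. I turn to the bond on C1, where the saddle point has C1-H1 at 1.49 Å. The forecast of 1.47 Å for C1-H1 came out 0.02 Å too short, which counts as a hit. H4-C4 at the transition state, 1.51 Å, and C1-H1, 1.49 Å, are about the same.

The new bond is the third distance I need. The saddle point holds H4-H1 at 1.11 Å at the transition state. For comparison I take H4-H1 at 0.76 Å at the product end of the path.

Lengths alone leave me short of a full account, so I go to the electrons. By bond order is meant the Wiberg bond order in the IAO basis, by charge the IAO charge, at B3LYP-D3(BJ)/def2-SVP.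

The two breaking bonds show an H4-C4 bond order of 0.47 at the transition state and a C1-H1 bond order of 0.48. The new bond between the hydrogens shows an H4-H1 bond order of 0.40. In the ring I read a C4-C6 bond order of 1.20, a C7-C1 bond order of 1.19 and a C6-C7 bond order of 1.63.

I check the two departing hydrogens as well. The reactant has 0.10 e on H4 at the reactant end of the path and 0.10 e on H1. The saddle point has -0.02 e on H4 at the transition state and -0.01 e on H1.

What does the path look like as a whole? The path has a single stage. Along the path H4-C4 and C1-H1 change together. Along the path H4-C4 and H4-H1 change together.

One question remains, and I take it bond by bond. H4-C4 has covered 49% of the way to its product bond order at the transition state. C1-H1 has covered 48% of the way to its product bond order. H4-H1 has covered 40% of the way to its product bond order. At the transition state, H4-C4 and C1-H1 are about equally far along. On average the three forming and breaking bonds stand at 46% of their change in bond order at the transition state. The calculation also yields a synchronicity of 0.94 at the transition state. The blind forecast that the transition state would be central holds: the saddle point is central.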